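`[CH2:8]=[N+:5]=[N-:2].CN(C)[C:7]#[N:9]`

Take the ring of five reacting atoms, C7, N9, N2, N5 and C8, and keep your eye on it through this step: `[CH2:8]=[N+:5]=[N-:2].CN(C)[C:7]#[N:9]>>CN(C)[C:7]1=[N:9][N:2]=[N:5][CH2:8]1`. The step drawn here, read from left to right, is a 1,3-dipolar cycloaddition of a diazo compound to a nitrile.

Read the drawing with me. Two bonds form, C8-C7 and N2-N9, and they close the ring. C8-N5 drops to a single bond. C7-N9 is drawn triple on the left and double on the right. The dimethylamino group stays on C7, and C8 is a methylene end.

Between the two sides lies a saddle point. How high is it? When someone quotes you "the barrier", which number do they mean? What kind of energy is it, and where does the count start?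

Let us fix the ground: unless something else is named, an energy here is an electronic energy at ωB97M-V/def2-TZVP on geometries from B3LYP-D3(BJ)/def2-SVP in the gas phase, and a barrier is counted from the separated molecules. Your starting figure for this step is a barrier in electronic energy above the separated molecules at ωB97M-V/def2-TZVP//B3LYP-D3(BJ)/def2-SVP in the gas phase that comes to 21.2 kcal/mol.

What happens when you leave bare electronic energy behind? Zero-point energy is the first stop, and there you get a barrier in electronic energy with zero-point energy above the separated molecules at ωB97M-V/def2-TZVP//B3LYP-D3(BJ)/def2-SVP in the gas phase that comes to 23.1 kcal/mol. Enthalpy is the next stop, with a barrier in enthalpy above the separated molecules at ωB97M-V/def2-TZVP//B3LYP-D3(BJ)/def2-SVP in the gas phase that comes to 22.1 kcal/mol.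

What is the free energy of activation? It is the cost of taking the reactants in their standard state up to the transition state, and it is the quantity that enters the rate constant. Your next figure is a barrier in free energy (harmonic, 1 atm) above the separated molecules at ωB97M-V/def2-TZVP//B3LYP-D3(BJ)/def2-SVP in the gas phase that comes to 34.5 kcal/mol. What about the low modes? Their treatment after Grimme brings you to a barrier in free energy (low modes after Grimme, 1 atm) above the separated molecules at ωB97M-V/def2-TZVP//B3LYP-D3(BJ)/def2-SVP in the gas phase that comes to 34.8 kcal/mol. And the standard state? With the harmonic treatment again, you have a barrier in free energy (harmonic, 1 M) above the separated molecules at ωB97M-V/def2-TZVP//B3LYP-D3(BJ)/def2-SVP in the gas phase that comes to 32.6 kcal/mol. With Grimme's low modes under that same standard state, you have a barrier in free energy (low modes after Grimme, 1 M) above the separated molecules at ωB97M-V/def2-TZVP//B3LYP-D3(BJ)/def2-SVP in the gas phase that comes to 32.9 kcal/mol.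

Now ask the other question: from where do you count? Every figure so far starts at the separated molecules. The two partners also form a complex, and that minimum at the reactant end of the path is a starting point of its own. From that complex the calculation gives a barrier in electronic energy above the complex of the two partners at ωB97M-V/def2-TZVP//B3LYP-D3(BJ)/def2-SVP in the gas phase that comes to 26.6 kcal/mol. With Grimme's low modes, the same complex carries a barrier in free energy (low modes after Grimme, 1 atm) above the complex of the two partners at ωB97M-V/def2-TZVP//B3LYP-D3(BJ)/def2-SVP in the gas phase that comes to 28.9 kcal/mol.

How far apart do the two zeros lie? Counted from the complex of the two partners the barrier in electronic energy at B3LYP-D3(BJ)/def2-SVP in the gas phase is 7.6 kcal/mol higher than counted from the separated molecules. Keep basis-set superposition in mind: with a double-zeta basis, partners that sit close use each other's basis functions, so the complex and the saddle point both come out a few kcal/mol too low relative to the separated molecules.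

Where does the step lead? The path ends with a reaction energy in electronic energy between the minima at the two ends of the path at B3LYP-D3(BJ)/def2-SVP in the gas phase that comes to -16.6 kcal/mol. The same path also shows a reaction energy in electronic energy between the minima at the two ends of the path at ωB97M-V/def2-TZVP//B3LYP-D3(BJ)/def2-SVP in the gas phase that comes to -21.2 kcal/mol.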